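Start with the ring in which the bonds change, and read it off the reaction as drawn: `CO/[CH:7]=[CH:2]/[CH:1]=[CH:3]/C.FC(F)C[CH:4]=[O:5]>>CO[C@H:7]1[CH:2]=[CH:1][C@@H:3](C)[C@H:4](CC(F)F)[O:5]1`. At the saddle point the reacting atoms form a ring of six atoms, C7, C2, C1, C3, C4 and O5, and the transition state is exo. As drawn, from left to right, this step is a hetero-Diels-Alder reaction of a diene with a heterodienophile.

What has to change around that ring? Go round it with me. C3-C4 forms and C7-O5 forms: those are the two new bonds. C4-O5 drops to a single bond, C2-C7 drops to a single bond and C3-C1 drops to a single bond, while C1-C2 rises to a double bond. And who carries what? C7 holds the methoxy group, C3 the methyl group and C4 the difluoroethyl group. You can read all of this off the drawing with no computing at all. The height of the barrier is another matter.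

Where do the structures for that come from? The saddle point and the minima on both sides were optimised at B3LYP-D3(BJ)/def2-SVP, and every other level here is a single point on those geometries. Keep in mind the setting, unless another is named: electronic energy, B3LYP-D3(BJ)/def2-SVP, the gas phase, with a barrier measured from the separated molecules. Two questions stay open. What does a change of level do to the barrier, and how high does the barrier stand at each level?

Take the shifts now, one level at a time. Begin with PBE0-D3(BJ)/def2-TZVP, which brings another functional and another basis set. In electronic energy in the gas phase, the change from B3LYP-D3(BJ)/def2-SVP to PBE0-D3(BJ)/def2-TZVP//B3LYP-D3(BJ)/def2-SVP raises the barrier, counted from the separated molecules, by 3.1 kcal/mol. Next comes ωB97X-D/6-311+G(d,p), a further functional on a further basis set. In electronic energy in the gas phase, the change from B3LYP-D3(BJ)/def2-SVP to ωB97X-D/6-311+G(d,p)//B3LYP-D3(BJ)/def2-SVP raises the barrier, counted from the separated molecules, by 5.9 kcal/mol. And if you keep that functional and swap the basis set? In electronic energy in the gas phase, the change from B3LYP-D3(BJ)/def2-SVP to ωB97X-D/def2-TZVP//B3LYP-D3(BJ)/def2-SVP raises the barrier, counted from the separated molecules, by 8.3 kcal/mol.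

Now the barriers themselves, in that same order of levels. Where do you begin? The calculation starts you from a barrier of 12.2 kcal/mol in electronic energy above the separated molecules at B3LYP-D3(BJ)/def2-SVP in the gas phase. The first single point then gives a barrier of 15.3 kcal/mol in electronic energy above the separated molecules at PBE0-D3(BJ)/def2-TZVP//B3LYP-D3(BJ)/def2-SVP in the gas phase. Next stands a barrier of 18.1 kcal/mol in electronic energy above the separated molecules at ωB97X-D/6-311+G(d,p)//B3LYP-D3(BJ)/def2-SVP in the gas phase. The last single point gives a barrier of 20.5 kcal/mol in electronic energy above the separated molecules at ωB97X-D/def2-TZVP//B3LYP-D3(BJ)/def2-SVP in the gas phase.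

Now the other end of the path, the product with its new ring. How far from the reactants does it lie in energy? The step carries a -30.6 kcal/mol reaction energy in electronic energy between the separate, relaxed molecules of the two sides at B3LYP-D3(BJ)/def2-SVP in the gas phase. With the first single point the figure is a -32.5 kcal/mol reaction energy in electronic energy between the separate, relaxed molecules of the two sides at PBE0-D3(BJ)/def2-TZVP//B3LYP-D3(BJ)/def2-SVP in the gas phase. The second single point gives a -31.9 kcal/mol reaction energy in electronic energy between the separate, relaxed molecules of the two sides at ωB97X-D/6-311+G(d,p)//B3LYP-D3(BJ)/def2-SVP in the gas phase. The third gives a -29.8 kcal/mol reaction energy in electronic energy between the separate, relaxed molecules of the two sides at ωB97X-D/def2-TZVP//B3LYP-D3(BJ)/def2-SVP in the gas phase.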